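Question: how does the formyl group of `O=CCN=O` move from carbon to nitrogen to give `C=[N+]([O-])C=O`, and what does the move cost?

Start with the structures as drawn. In `O=[CH:3][CH2:1][N:2]=[O:4]` the methylene carbon C1 carries two groups: the formyl group, through its carbon C3, and the nitroso group, through its nitrogen N2. N2 is doubly bonded to the oxygen O4. In `O=[CH:3][N+:2]([O-:4])=[CH2:1]` the formyl carbon sits on N2, and C1 is left as a terminal methylene group. N2 carries a formal positive charge and O4 a formal negative charge. Four bonds are involved. C3-N2 forms. C1-C3 breaks. N2-O4 drops to a single bond. C1-N2 rises to a double bond. The three atoms C1, N2 and C3 make up the ring of the transition state, so C3 has to bridge its old and its new partner on the way.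

From these structures the forecaster reasoned that the migrating carbon must keep hold of one end while it engages the other, so that neither bond change would run in front. It pictured the bridged arrangement near the midpoint of the migration and expected only a weak push from the product side, so it guessed a central transition state. The forecaster thought that the lone pair on nitrogen could bind the incoming carbon, so that no charged intermediate would be needed and the path should be one continuous reorganization. On the height, the forecaster argued that an acyl group should migrate well, but that partial bonds to a carbonyl carbon in a three-membered array should be costly.

Now the path itself, from the reactant end. Two conventions come in here: barriers are counted from the minimum at the reactant end of the path; unless something else is named they are given in electronic energy, in the gas phase, at B3LYP-D3(BJ)/def2-SVP, and the bond orders are of Wiberg's kind, in the IAO basis.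

The thing to look at on the way up is the pair of bonds that C3 holds to C1 and to N2. On the reactant side of the summit, 25% into the stretch of the path in which the bonds change, the electronic energy at B3LYP-D3(BJ)/def2-SVP in the gas phase stands at 23.0 kcal/mol above the minimum at the reactant end of the path; C3-N2 is 1.95 Å long (bond order 0.18), C1-C3 is 1.71 Å long (0.76).

Where is the summit? The transition state lies at 51% of the stretch of the path in which the bonds change, and C3-N2 and C1-C3 are about equally far along at the transition state. On its position: the blind forecast that the transition state would be central holds: judged by how far the bond changes have come, the transition state is central.

How high is it? The calculation gives a 33.4 kcal/mol barrier in electronic energy above the minimum at the reactant end of the path at B3LYP-D3(BJ)/def2-SVP in the gas phase. With the second functional on the same geometry the calculation gives a 37.8 kcal/mol barrier in electronic energy above the minimum at the reactant end of the path at ωB97M-V/def2-TZVP//B3LYP-D3(BJ)/def2-SVP in the gas phase. On the height: the blind forecast of 38.0 kcal/mol for the barrier in electronic energy above the minimum at the reactant end of the path at B3LYP-D3(BJ)/def2-SVP in the gas phase came out 4.6 kcal/mol too high.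

Beyond the summit the same two bonds are the ones to watch, now with C3 on its way to N2. On the product side, 76% into the stretch of the path in which the bonds change, the electronic energy at B3LYP-D3(BJ)/def2-SVP in the gas phase stands at 23.3 kcal/mol above the minimum at the reactant end of the path; C3-N2 is 1.60 Å long (bond order 0.72), C1-C3 is 2.05 Å long (0.20).

Two questions remain. On the sequence: the blind forecast that the two bonds would change together along the path holds: along the path C3-N2 and C1-C3 change together. On the shape of the path: the forecast that the path would run in one stage holds: the path runs in one stage.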